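Drawn as `[CH:3]#[CH:9].CC(C)[S:1][OH:4]>>CC(C)[S@@:1]([CH:9]=[CH2:3])=[O:4]`, the job is this: C3-H4 forms, C9-S1 forms and O4-H4 breaks, all in the same step, with H4 passing from oxygen to one alkyne carbon and sulfur joining the other. One partner is ethyne: two carbons, C3 and C9, joined by a triple bond, each carrying one hydrogen and no other group. The other partner is a sulfenic acid. Its sulfur, S1, carries an isopropyl group, bound through that group's central carbon, and a single bond to oxygen O4, and O4 carries H4. In the product, C3 and C9 are joined by a double bond. C3 now bears the former H4 beside its own hydrogen, which makes it a methylene end, and C9 bears S1 and its own hydrogen. O4 has no hydrogen left and is drawn doubly bonded to S1, and this sulfur keeps its isopropyl group.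

The numbers of 38 reactions of our own computing, each, as drawn, a syn addition of a sulfenic acid to an alkyne over five centres, giving the vinyl sulfoxide, stand together on a card (a summary in numbers, counted over reactions of one class) of this reaction's class; they all pair ethyne or a terminal alkyne with methanesulfenic acid or another sulfenic acid; in all they have 5 to 9 non-hydrogen atoms. From one of the card's reactions to the next the group on the triple bond and the group on the sulfur of a sulfenic acid change. Energies are electronic energies at ωB97M-V/def2-TZVP//B3LYP-D3(BJ)/def2-SVP in the gas phase; a barrier counts from the separated molecules. The card's median barrier is 13.2 kcal/mol, and eight of ten of its barriers lie between 8.6 kcal/mol and 15.7 kcal/mol. Estimating each member by the median of all the others gives a mean absolute error of 1.9 kcal/mol, and 61% of the members come out within two kcal/mol. Made without this reaction, the estimate is 13.2 kcal/mol. Computed, this reaction's barrier comes to 13.0 kcal/mol. Among the card's barriers this one lies inside the span that holds eight of ten. Estimate and calculation lie 0.2 kcal/mol apart, the estimate too high; on the mean the card errs by 1.9 kcal/mol, so this miss is the smaller. At the saddle point, eight of ten of the card's reactions show C3-H4 at 1.43 Å to 1.59 Å; estimate 1.45 Å, calculation 1.50 Å; eight of ten of the card's reactions show C9-S1 at 2.32 Å to 2.42 Å; estimate 2.38 Å, calculation 2.35 Å; eight of ten of the card's reactions show O4-H4 at 1.08 Å to 1.17 Å; estimate 1.16 Å, calculation 1.13 Å.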